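`CC[n:1]1[n:4][c:6](C2CCC2)[o:3][c:7]1=O`

The bonds that have to be made and broken here are C6-O3 and N1-C7, marked by their labels in `CC[n:1]1[n:4][c:6](C2CCC2)[o:3][c:7]1=O>>CC[N-:1][N+:4]#[C:6]C1CCC1.O=[C:7]=[O:3]`. As drawn, from left to right, this step is a loss of carbon dioxide from a 1,3,4-oxadiazol-2(3H)-one to a nitrile imine. The reactant is a five-membered ring of N1, N4, C6, O3 and C7. An ethyl group stands on N1, a cyclobutyl group on C6 and an exocyclic carbonyl oxygen on C7. O3 is the ring atom between C6 and C7, and N1 is the ring atom between N4 and C7. Both named bonds are ring bonds, both break, and no new pair of atoms is joined. C7 departs with O3 and its carbonyl oxygen as carbon dioxide, in which C7-O3 rises to a double bond. The other product is an open chain running from N1 through N4 to C6. N1 carries a formal negative charge at one end of that chain, and N4 carries a formal positive charge in the middle of it. C6-N4, drawn as a double bond in the ring, is drawn as a triple bond in the nitrile imine. The structures are the gas-phase ones throughout, and a solvent model is laid on them in single-point calculations; every barrier here is an electronic energy at B3LYP-D3(BJ)/def2-SVP; each barrier stands above the reactant at its lowest located minimum. The barrier of this step is 51.9 kcal/mol in the gas phase, 49.4 kcal/mol in a conductor-like polarizable continuum model of toluene, a shift of -2.5 kcal/mol with the change of medium. Across the 111 steps counted in this class, this change of medium moves the barrier by -2.1 kcal/mol in the median; -2.8 kcal/mol to -1.4 kcal/mol covers eight of ten steps; this step is one of the counted; it lies within that span. As for a further step of this class, the estimate of the barrier in the conductor-like model of toluene is the value in the gas phase less 2.1 kcal/mol; the margin on that is 0.7 kcal/mol, the span's greatest distance from the median; the margin takes up the spread of the shift: how near a continuum model comes to a real solvent is another matter. Taking this step as the case, 51.9 kcal/mol less 2.1 kcal/mol is 49.8 kcal/mol, and the calculation in the conductor-like model of toluene has 49.4 kcal/mol, so that 0.4 kcal/mol lies between the two, inside the margin; without the 2.1 kcal/mol of the rule the gap is 2.5 kcal/mol.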